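`[CH3:3][OH:8].COC(OC)[C:9](C1CC1)=[O:1]`

Read from left to right, the drawing pairs methanol, whose carbon C3 bears three hydrogens and whose oxygen O8 bears one, with a ketone whose carbonyl carbon C9 carries a cyclopropyl group and a dimethoxymethyl group: `[CH3:3][OH:8].COC(OC)[C:9](C1CC1)=[O:1]>>[CH2:3]=[O:8].COC(OC)[C@H:9](C1CC1)[OH:1]`. As drawn, from left to right, this step is an uncatalysed transfer of two hydrogens from an alcohol to a carbonyl group. H3 is one of the hydrogens on C3, and H8 is the hydroxyl hydrogen on O8. H3 passes from C3 to C9: the H3-C3 bond breaks and the H3-C9 bond forms. H8 passes from O8 to O1: the O8-H8 bond breaks and the H8-O1 bond forms. The C3-O8 bond rises to a double bond, giving formaldehyde, `[CH2:3]=[O:8]`. The C9-O1 bond drops to a single bond, giving the alcohol `COC(OC)[C@@H:9]([OH:1])C1CC1`. In that alcohol C9 carries the former H3, the hydroxyl group made of O1 and the former H8, the cyclopropyl group and the dimethoxymethyl group, four different groups, and the drawing gives C9 one defined configuration. No structure was relaxed in a solvent model: each such model acts on the gas-phase geometries as they are; the level is B3LYP-D3(BJ)/def2-SVP throughout, and the kind of energy is electronic; each barrier stands above the separated molecules. The barrier of this step is 23.4 kcal/mol in a conductor-like polarizable continuum model of acetonitrile, 22.7 kcal/mol in the SMD (solvation model based on density) continuum model of acetonitrile; the shift with the change of model is -0.7 kcal/mol. Taking the 249 counted steps of the class together, the shifts centre on a median of -0.8 kcal/mol, with eight of ten inside -1.0 kcal/mol to -0.5 kcal/mol; this step, itself counted, lies within that span. Turning to a further step of this class, the barrier in the conductor-like model of acetonitrile less 0.8 kcal/mol serves as the estimate of the one in the SMD model of acetonitrile, in most cases within 0.3 kcal/mol (so far does the span reach from its median); the margin speaks of the shift alone and leaves open whether either model is right. With this step's own numbers the rule reads 23.4 kcal/mol less 0.8 kcal/mol, or 22.6 kcal/mol, while the SMD model of acetonitrile gives 22.7 kcal/mol, so that 0.1 kcal/mol lies between the two, inside the margin; had nothing been taken off, 0.7 kcal/mol would lie between the two.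

How often such an estimate holds was counted on some computed cases of the class; for further cases it may hold less often.

On the same geometries the more reliable ωB97M-V/def2-TZVP puts this step's gas-phase barrier 9.6 kcal/mol higher than B3LYP-D3(BJ)/def2-SVP does.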